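Let us put both molecules on the board and read what sits on the reacting atoms. The dipole is `Fc1ccc([C:5]#[N+:8][O-:6])cc1`: C5 bears the fluorophenyl ring and is drawn triply bonded to N8, which carries the formal positive charge, and O6 at the end carries the formal negative charge. The partner is the alkyne `C[C:1]#[C:7]Br`, with a methyl group on C1 and a bromine atom on C7. The two ends of the alkyne bear different groups, and the dipole has a carbon end and an oxygen end, so there are two ways to lay one across the other.

On the bromo-bearing carbon at oxygen path, written `Fc1ccc([C:5]#[N+:8][O-:6])cc1.C[C:1]#[C:7]Br>>C[c:1]1[c:5](-c2ccc(F)cc2)[n:8][o:6][c:7]1Br`, the new bonds are C5-C1 and O6-C7, and bromine ends up beside the ring oxygen in `C[c:1]1[c:5](-c2ccc(F)cc2)[n:8][o:6][c:7]1Br`. On the bromo-bearing carbon at carbon path the new bonds are C5-C7 and O6-C1, and the product is `Cc1onc(-c2ccc(F)cc2)c1Br`, with the methyl group beside the ring oxygen. Either way the reacting atoms form a ring of five at the transition state.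

What would one say from the drawings alone? The forecaster reasoned that the oxygen end of the dipole carries the greater share of the filled frontier orbital and that the carbon end is the electron-poor one. It reasoned that bromine makes its own carbon the better acceptor on the alkyne, and that the methyl group leaves its carbon relatively electron-rich, but this polarity is probably the wrong way round, since a methyl group pushes π density toward the far carbon. On the forecaster's premise, the oxygen should seek the carbon with bromine, and the dipole carbon should seek the carbon with methyl. The forecaster argued that size points the same way, since the aryl ring would meet only a methyl group and the small oxygen would sit next to bromine. The forecaster expected that this pairing would have the lower barrier, and it judged that both effects would be small enough to leave a narrow gap.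

Before any energy goes on the board, the convention: energies are given in electronic energy at ωB97M-V/def2-TZVP//B3LYP-D3(BJ)/def2-SVP in the gas phase, unless something else is named, and a barrier is counted from the separated molecules. On the ordering, the blind forecast that the bromo-bearing carbon at oxygen path would have the lower barrier does not hold: the barrier in electronic energy above the separated molecules at ωB97M-V/def2-TZVP//B3LYP-D3(BJ)/def2-SVP in the gas phase on the bromo-bearing carbon at carbon path, 15.2 kcal/mol, is lower than that on the bromo-bearing carbon at oxygen path, 17.6 kcal/mol. As for the size of the difference, the blind forecast of 2.0 kcal/mol for the gap by which the bromo-bearing carbon at oxygen path would lie below the other, both barriers taken in electronic energy above the separated molecules at ωB97M-V/def2-TZVP//B3LYP-D3(BJ)/def2-SVP in the gas phase, came out 4.4 kcal/mol too large.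

Now we follow each path to its saddle point. One word on terms: by bond order is meant the Wiberg bond order in the IAO basis, by charge the IAO charge, at B3LYP-D3(BJ)/def2-SVP. On the path that puts bromine next to oxygen, C5-C1 has covered 20% of the way to its product bond order at the transition state of the bromo-bearing carbon at oxygen path, and O6-C7 has covered 18% of the way to its product bond order. The calculation finds that C5-C1 and O6-C7 are about equally far along at the transition state of the bromo-bearing carbon at oxygen path. Turning to the other orientation, C5-C7 has covered 20% of the way to its product bond order at the transition state of the bromo-bearing carbon at carbon path, and O6-C1 has covered 17% of the way to its product bond order. Here too, at the transition state of the bromo-bearing carbon at carbon path, C5-C7 and O6-C1 are about equally far along. On where the saddle points lie, the transition state is early in both paths.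

Which atoms tell the two transition states apart? On the dipole side, the two paths are about the same in the charge on C5 and the charge on O6, all at the transition state. That leaves the alkyne carbons. With bromine at the oxygen end we find a charge of -0.08 e on C1 at the transition state of the bromo-bearing carbon at oxygen path and a charge of -0.17 e on C7. The other path shows a charge of -0.24 e on C7 at the transition state of the bromo-bearing carbon at carbon path and a charge of 0.02 e on C1.

How do the products compare? In the computed energies, the reaction energy in electronic energy between the separate, relaxed molecules of the two sides at ωB97M-V/def2-TZVP//B3LYP-D3(BJ)/def2-SVP in the gas phase on the bromo-bearing carbon at oxygen path, -85.1 kcal/mol, is higher than that on the bromo-bearing carbon at carbon path, -87.7 kcal/mol. We can also look at the barriers at the level of the geometries themselves, where the barrier in electronic energy above the separated molecules at B3LYP-D3(BJ)/def2-SVP in the gas phase on the bromo-bearing carbon at oxygen path, 14.2 kcal/mol, is higher than that on the bromo-bearing carbon at carbon path, 11.5 kcal/mol.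

Back to the common zero and the fork itself: the barrier in electronic energy above the separated molecules at ωB97M-V/def2-TZVP//B3LYP-D3(BJ)/def2-SVP in the gas phase of the bromo-bearing carbon at carbon path lies 2.4 kcal/mol below that of the bromo-bearing carbon at oxygen path. The last line on the board: the bromo-bearing carbon at carbon path is favoured over the bromo-bearing carbon at oxygen path, of the paths computed.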